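The forecaster saw the drawn structures and the bonds that change, and it saw no number of the calculation. The reaction as drawn is `[c:3]1(c(cc([N+]([O-])=O)[cH:8][cH:2]1)O)NC(Nc1c(cccc1)C(C)(C)C)=O.[CH3:7]>>c1cc(c(C(C)(C)C)cc1)NC(=O)N[C:3]1[C@@H:2]([CH:8]=C(C=C1O)[N+](=O)[O-])[CH3:7]`. The step is an addition of a small carbon radical to a carbon of a six-membered aromatic ring. In the substrate, C2 carries a hydrogen and is bonded to C3 and C8, and C3 carries the urea nitrogen. The bond C2-C7 forms, C3-C2 and C2-C8 drop to single bonds, and the product carries the methyl group on C2.

The forecaster reasoned that a new carbon-carbon sigma bond should repay the cost to the ring. The forecaster reasoned from a bare benzene ring and expected the substituents to bring the barrier down. It reasoned that spin would land on C3, where the nitrogen lone pair should stabilise it. The forecaster judged the direct effect of the hydroxyl group to be small. It assumed that the nitro group would sit off the spin-bearing carbons and would withdraw electron density from the ring. A mildly nucleophilic methyl radical should gain a little from that polar effect. The forecaster thought C2 would be open to attack, with the tert-butyl-bearing ring too remote to matter. The transition state was expected to be early and to resemble the reactants. The forecaster expected the forming bond to look much as in methyl additions to other arenes. It guessed that the lowered barrier might stretch that bond very slightly further.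

A neural network potential named OrbMol v2 provided both geometries and energies. In what follows, the zero is the separated molecules, with gas-phase electronic energy. The step comes with a reaction energy that comes to -17.0 kcal/mol between the separated, relaxed molecules of the two sides. Attack of the methyl radical at C2 faces a 7.4 kcal/mol barrier. The blind guess of 7.0 kcal/mol for the barrier was 0.4 kcal/mol too low. The path started from one starting conformer.

The calculation offers three pictures to compare at C2: the reactant, the transition state and the product. The reactant side has C3-C2 at 1.39 Å at the path's start and C2-C8 measuring 1.39 Å at the path's reactant end. The transition state shows C3-C2 of length 1.41 Å in the transition state and C2-C8 measuring 1.41 Å at the saddle point. The product has C3-C2 of length 1.50 Å at the product end and C2-C8 measuring 1.50 Å in the path's last minimum. For the new bond, the product shows C2-C7 measuring 1.55 Å in the path's last minimum. The transition state has C2-C7 measuring 2.18 Å at the saddle. The forecast of 2.30 Å for C2-C7 was 0.12 Å too long. The potential mimics ωB97M-V/def2-TZVPD. The energy of the separated reactants was raised by four tenths of a kcal/mol, to agree with DFT on similar steps.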